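`CC(=O)OC[C:2](=[CH2:9])[CH2:3][O:5][C:7](C)=[S:8]`

The bond S8-C9 has to be made and the bond O5-C3 has to be broken in `CC(=O)OC[C:2](=[CH2:9])[CH2:3][O:5][C:7](C)=[S:8]>>CC(=O)OC[C:2]([CH2:9][S:8][C:7](C)=[O:5])=[CH2:3]`. The step drawn here, read from left to right, is a [3,3] rearrangement of an O-allylic thiono compound to the S-allylic thiolo compound, drawn as one step.

What does the reactant hold at these atoms? C7 carries a methyl group, a double bond to S8 and a single bond to O5. O5 stands on the methylene carbon C3, and C3 stands on C2. C2 has a double bond to the methylene end C9 and carries an acetoxymethyl group as its third substituent.

What changes besides those two bonds? C7-O5 rises to a double bond and S8-C7 drops to a single bond. C3-C2 rises to a double bond and C2-C9 drops to a single bond.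

What is the product? It is a thioester: C7 is the carbonyl carbon, with O5 as its oxygen, and S8 links C7 to C9. C3 is now the methylene end of the double bond at C2.

What shape do the reacting atoms take at the saddle point? There they form a ring of six atoms, in a chair.

The barriers told here are electronic energies, all at B3LYP-D3(BJ)/def2-SVP; every structure stays as optimised in the gas phase; a solvent model changes the energy alone; a barrier is counted from the reactant at its lowest located minimum. For this step a barrier of 28.6 kcal/mol in the gas phase stands beside one of 27.6 kcal/mol in a conductor-like polarizable continuum model of toluene: a change of -1.0 kcal/mol. Among the steps counted for the class, 367 in all, the median of the shifts is -0.9 kcal/mol, and -1.3 kcal/mol to -0.3 kcal/mol is the span of eight in ten; this step, itself counted, lies within that span. When a further step of the class is taken up, the class's rule gives that step's barrier in the conductor-like model of toluene as the one in the gas phase less 0.9 kcal/mol, plus or minus 0.6 kcal/mol, the span's greatest distance from the median; the margin is on the shift alone, not on how true the continuum model is; the margin of this class is larger than half of its median shift (0.6 kcal/mol against 0.9 kcal/mol): in eight of ten counted steps the barrier shifts the same way, by -1.3 kcal/mol at one end and -0.3 kcal/mol at the other. Taking this step as the case, 28.6 kcal/mol less 0.9 kcal/mol is 27.7 kcal/mol, and the calculation in the conductor-like model of toluene has 27.6 kcal/mol; the two lie 0.1 kcal/mol apart, inside the margin; the barrier in the gas phase, left as it is, lies 1.0 kcal/mol from the value computed in the conductor-like model of toluene.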